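Two bonds have to be made in `Br[c:5]1o[cH:1][cH:3][cH:7]1.CC(=O)OC[CH:8]=[O:4]>>CC(=O)OC[C@@H:8]1[C@:5]2(Br)O[C@@H:1]([CH:3]=[CH:7]2)[O:4]1`: C5-C8 joins the bromine-bearing ring carbon to the aldehyde carbon, and C1-O4 joins the aldehyde oxygen to the ring carbon on the other side of the ring oxygen. C8-O4 drops to a single bond, C5-C7 and C3-C1 drop to single bonds, and C7-C3 rises to a double bond. C5 keeps its bromine and C8 keeps the acetoxymethyl group. In the drawn product, C5 and C1 are the bridgeheads of a bicycle, linked through the ring oxygen, through C7-C3 and through C8-O4.

As drawn, from left to right, this step is a hetero-Diels-Alder reaction of a diene with a heterodienophile.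

The saddle point here is exo, and at it the reacting atoms form a ring of six atoms. That saddle point and the minima on both sides were optimised at B3LYP-D3(BJ)/def2-SVP, and each further level below is a single point on those geometries. How high is the barrier, what is the reaction energy, and how far do both numbers differ from level to level?

What follows is electronic energy at B3LYP-D3(BJ)/def2-SVP in the gas phase, with each barrier counted from the separated molecules, wherever nothing else is named. The calculation gives a barrier that comes to 22.9 kcal/mol above the separated molecules, in electronic energy at B3LYP-D3(BJ)/def2-SVP in the gas phase. For the whole step there is a reaction energy of 2.6 kcal/mol between the separate, relaxed molecules of the two sides, in electronic energy at B3LYP-D3(BJ)/def2-SVP in the gas phase.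

What remains on the same basis set once the dispersion term is taken off? On those geometries the answer is a barrier that comes to 30.7 kcal/mol above the separated molecules, in electronic energy at B3LYP/def2-SVP//B3LYP-D3(BJ)/def2-SVP in the gas phase. The two sides then stand apart by a reaction energy of 10.4 kcal/mol between the separate, relaxed molecules of the two sides, in electronic energy at B3LYP/def2-SVP//B3LYP-D3(BJ)/def2-SVP in the gas phase. At B3LYP-D3(BJ)/def2-SVP, in electronic energy, the D3(BJ) dispersion term lowers the barrier, counted from the separated molecules, by 7.8 kcal/mol.

What if the functional stays and the basis set is changed? Here the same geometries carry a barrier that comes to 21.2 kcal/mol above the separated molecules, in electronic energy at B3LYP-D3(BJ)/6-31G(d)//B3LYP-D3(BJ)/def2-SVP in the gas phase. The step comes with a reaction energy of -0.1 kcal/mol between the separate, relaxed molecules of the two sides, in electronic energy at B3LYP-D3(BJ)/6-31G(d)//B3LYP-D3(BJ)/def2-SVP in the gas phase. Going from B3LYP-D3(BJ)/def2-SVP to B3LYP-D3(BJ)/6-31G(d)//B3LYP-D3(BJ)/def2-SVP, in electronic energy in the gas phase, lowers the barrier, counted from the separated molecules, by 1.7 kcal/mol.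

And a second functional on the basis set of the geometry's own level? Computed on the same geometries is a barrier that comes to 19.9 kcal/mol above the separated molecules, in electronic energy at PBE0-D3(BJ)/def2-SVP//B3LYP-D3(BJ)/def2-SVP in the gas phase. Beside it stands a reaction energy of -4.6 kcal/mol between the separate, relaxed molecules of the two sides, in electronic energy at PBE0-D3(BJ)/def2-SVP//B3LYP-D3(BJ)/def2-SVP in the gas phase. Going from B3LYP-D3(BJ)/def2-SVP to PBE0-D3(BJ)/def2-SVP//B3LYP-D3(BJ)/def2-SVP, in electronic energy in the gas phase, lowers the barrier, counted from the separated molecules, by 3.0 kcal/mol.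

Two levels remain, a third functional on two basis sets. What does M06-2X/6-31G(d) say of this saddle point? On those geometries the result comes out as a barrier that comes to 22.1 kcal/mol above the separated molecules, in electronic energy at M06-2X/6-31G(d)//B3LYP-D3(BJ)/def2-SVP in the gas phase. For the two sides there is a reaction energy of -5.0 kcal/mol between the separate, relaxed molecules of the two sides, in electronic energy at M06-2X/6-31G(d)//B3LYP-D3(BJ)/def2-SVP in the gas phase. Going from B3LYP-D3(BJ)/def2-SVP to M06-2X/6-31G(d)//B3LYP-D3(BJ)/def2-SVP, in electronic energy in the gas phase, moves the barrier, counted from the separated molecules, by 0.8 kcal/mol: the two values count as about the same.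

What remains is M06-2X/def2-TZVP. On the same geometries the result is a barrier that comes to 26.3 kcal/mol above the separated molecules, in electronic energy at M06-2X/def2-TZVP//B3LYP-D3(BJ)/def2-SVP in the gas phase. The step carries a reaction energy of 0.6 kcal/mol between the separate, relaxed molecules of the two sides, in electronic energy at M06-2X/def2-TZVP//B3LYP-D3(BJ)/def2-SVP in the gas phase. Going from B3LYP-D3(BJ)/def2-SVP to M06-2X/def2-TZVP//B3LYP-D3(BJ)/def2-SVP, in electronic energy in the gas phase, raises the barrier, counted from the separated molecules, by 3.4 kcal/mol.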